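Which bonds have to be made and broken in `C[S@:5](=[O:1])[S:3][CH2:4]c1cccc(C(F)(F)F)c1>>C[S:5][OH:1].FC(F)(F)c1cccc([CH:4]=[S:3])c1`, and what is drawn at the reacting atoms? The step drawn here, read from left to right, is a syn elimination of a thiosulfinate over five centres, giving a thiocarbonyl compound and a sulfenic acid.

H4-O1 has to be made, and H4-C4 and S3-S5 have to be broken; S5-O1 drops to a single bond, and C4-S3 rises to a double bond. In the reactant `C[S@:5](=[O:1])[S:3][CH2:4]c1cccc(C(F)(F)F)c1`, S5 has three drawn neighbours: a methyl group, the doubly bonded O1, and S3. S5 is also drawn as a stereocentre with a defined configuration. S3 has two neighbours, S5 and C4. C4 is a methylene carbon that holds H4, a second hydrogen and a benzene ring, and that ring bears a trifluoromethyl group meta to C4. One molecule gives two products. The sulfenic acid `C[S:5][OH:1]` is an open chain of methyl group, S5, O1 and H4, and S5 carries no stereo mark there. In the thiocarbonyl compound `FC(F)(F)c1cccc([CH:4]=[S:3])c1`, the neighbours of C4 are one hydrogen, the benzene ring and S3, and S3 is a terminal atom. No atom in the three structures is drawn with a formal charge. At the saddle point, H4, C4, S3, S5 and O1 form a ring of five atoms.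

Barriers are told in electronic energy, at B3LYP-D3(BJ)/def2-SVP; no structure was relaxed in a solvent model: each such model acts on the gas-phase geometries as they are; the zero of every barrier is the reactant at its lowest located minimum. This step has a barrier of 16.0 kcal/mol in a conductor-like polarizable continuum model of acetonitrile and one of 15.5 kcal/mol in the SMD (solvation model based on density) continuum model of acetonitrile, and the shift is -0.5 kcal/mol. Taking the 89 counted steps of the class together, eight of ten shifts lie from -0.7 kcal/mol to -0.3 kcal/mol, around a median of -0.5 kcal/mol; this step, itself counted, lies within that span. With a further step of the class in view, take 0.5 kcal/mol off its barrier in the conductor-like model of acetonitrile to estimate the one in the SMD model of acetonitrile; the margin that goes with the estimate is 0.2 kcal/mol (so far does the span reach from its median); such a margin leaves each model's own error aside. Put to this step, the rule gives 16.0 kcal/mol less 0.5 kcal/mol, or 15.5 kcal/mol: to the tenth the barrier computed in the SMD model of acetonitrile; the barrier in the conductor-like model of acetonitrile, left as it is, lies 0.5 kcal/mol from the value computed in the SMD model of acetonitrile. A basis as small as def2-SVP describes oxidised sulfur poorly. On the same geometries the more reliable ωB97M-V/def2-TZVP puts this step's gas-phase barrier 9.8 kcal/mol higher than B3LYP-D3(BJ)/def2-SVP does.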